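`CC(C)C[C:1]1=[C:5](C#N)[C@@H:6]2O[C@H:7]1[CH:8]=[CH:2]2>>CC(C)C[C:1]#[C:5]C#N.o1[cH:6][cH:2][cH:8][cH:7]1`

`COc1ccccc1[C:1]1=[C:5](C#N)[C@H:6]2O[C@@H:7]1[CH:8]=[CH:2]2>>COc1ccccc1[C:1]#[C:5]C#N.o1[cH:6][cH:2][cH:8][cH:7]1`

Each of the two reactions drawn here, read from left to right, is a retro-Diels-Alder loss of an alkyne from a 7-oxanorbornadiene to a furan.

The single change between the two structures is the group on C1: an isobutyl group in the isobutyl member, a 2-methoxyphenyl group in the 2-methoxyphenyl member. In the isobutyl member, a methylene carbon links C1 to the branched end of the chain. In the 2-methoxyphenyl member, a benzene ring carbon is bonded straight to C1, and the methoxy group stands on the neighbouring ring carbon. Apart from that group, the two molecules are built the same way. Each is a bridged bicycle in which the bridgehead carbons C6 and C7 are joined by three bridges: an oxygen atom, the C2-C8 alkene and the C1-C5 alkene. C5 carries a cyano group.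

The same bonds change in both reactions. C6-C5 and C7-C1 break, and no new bond forms between separate atoms. C1-C5 becomes a triple bond. C2-C8 drops to a single bond, while C6-C2 and C8-C7 each rise to a double bond. The changed group sits directly on a reacting atom: C1 is one end of the C7-C1 bond that breaks and one end of the new triple bond. Both reactions give furan, whose five-membered ring is made up of the bridging oxygen, C6, C2, C8 and C7. The second product is an alkyne with the cyano group on C5 and the changed group on C1.

A gap is called only where it is larger than 1.0 kcal/mol; electronic energy and the gas phase hold for every barrier here; either member's barrier starts from the reactant at its lowest located minimum; the geometries come from B3LYP-D3(BJ)/def2-SVP for both levels.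

For the isobutyl member the barrier at B3LYP/def2-SVP is 31.2 kcal/mol, for the 2-methoxyphenyl member it is 32.8 kcal/mol; between the two lies a gap of 1.6 kcal/mol, the isobutyl member being the lower.

The isobutyl member's barrier stands at 32.5 kcal/mol and the 2-methoxyphenyl member's at 33.4 kcal/mol at B3LYP-D3(BJ)/def2-SVP; at 0.9 kcal/mol apart the two are too close to call.

From B3LYP/def2-SVP to B3LYP-D3(BJ)/def2-SVP the isobutyl member's barrier moves by +1.3 kcal/mol and the 2-methoxyphenyl member's by +0.6 kcal/mol; taken as the 2-methoxyphenyl member's barrier less the isobutyl member's, the gap is +1.6 kcal/mol at B3LYP/def2-SVP and +0.9 kcal/mol at B3LYP-D3(BJ)/def2-SVP, a move of 0.7 kcal/mol.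

Among 202 counted pairs that 157 reactions of the class form, barriers move by 0.4 kcal/mol in the median, gaps by 0.2 kcal/mol, each taken without its sign; in eight of ten pairs the gap moves by 0.4 kcal/mol at most; where the gap is called at B3LYP/def2-SVP, in 92 pairs, the order holds at B3LYP-D3(BJ)/def2-SVP in 88, turns in none and is too close to call in 4; this pair is one of those counted.

For a further pair of this class, the estimate of the gap at B3LYP-D3(BJ)/def2-SVP is the gap at B3LYP/def2-SVP, to within 0.4 kcal/mol in eight cases of ten; against a gap's 0.2 kcal/mol, a barrier's own median move is 0.4 kcal/mol: twice as much or more; these numbers are on the change of level alone, not on how true either level is.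

With 0.7 kcal/mol, the move of this pair's gap lies beyond the 0.4 kcal/mol that eight of ten keep; the isobutyl member has the lower barrier at B3LYP/def2-SVP; at B3LYP-D3(BJ)/def2-SVP the two are too close to call.

How often such an estimate holds was counted on some computed cases of the class; for further cases it may hold less often.

With the geometries unchanged, a better level, ωB97M-V/def2-TZVP, gives barriers of 39.9 kcal/mol for the isobutyl member and 40.5 kcal/mol for the 2-methoxyphenyl member.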